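Good, let us begin at the reactant end of the path, with the two molecules as they are drawn. Here is the step: `CC[C:5](C)=[N+:8]=[N-:7].c1ccc(C[C:6]#[CH:3])nc1>>CC[C@@:5]1(C)[N:8]=[N:7][C:6](Cc2ccccn2)=[CH:3]1`. As drawn, from left to right, this step is a 1,3-dipolar cycloaddition of a diazo compound to an alkyne.

Read the left side with me. In the diazo compound, C5 carries an ethyl group and a methyl group and is double-bonded to N8. N8 bears a formal plus charge and is double-bonded in turn to N7, which bears a formal minus charge. So you have a chain of three atoms: C5, N8 and N7. In the partner, C3 is the terminal alkyne carbon with its one hydrogen. C6 is the inner alkyne carbon, joined to a methylene group, and that methylene group leads to a pyridine ring at the carbon next to the ring nitrogen.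

Now the right side. C5 is bonded to C3 and N7 is bonded to C6, so two bonds form: C5-C3 and N7-C6. Follow the ring round: C5, N8, N7, C6, C3 and back to C5. You count a ring of five atoms, and the formal charges have gone from the drawing. C5-N8 drops to a single bond. C3-C6, triple on the left, is a double bond on the right. C5 now holds four different neighbours: the ethyl group, the methyl group, N8 and C3.

Two conventions for the walk along the path. By bond order is meant the Wiberg bond order in the IAO basis. What follows is electronic energy at B3LYP-D3(BJ)/def2-SVP in the gas phase, with each barrier counted from the complex of the two partners, wherever nothing else is named. The path has a single stage.

Which distances do C5-C3 and N7-C6 show on the climb? Once 25% of the stretch of the path in which the bonds change lies behind, the electronic energy at B3LYP-D3(BJ)/def2-SVP in the gas phase has come to 13.2 kcal/mol above the complex of the two partners; C5-C3 measures 2.27 Å (bond order 0.24), N7-C6 measures 2.42 Å (0.19).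

Where does the transition state lie? The transition state lies at 29% of the stretch of the path in which the bonds change.

How high does it stand? The calculation gives a barrier that comes to 13.3 kcal/mol above the complex of the two partners, in electronic energy at B3LYP-D3(BJ)/def2-SVP in the gas phase. The same saddle point carries a barrier that comes to 15.1 kcal/mol above the complex of the two partners, in electronic energy at ωB97M-V/def2-TZVP//B3LYP-D3(BJ)/def2-SVP in the gas phase.

And how far have the bond changes come there? Judged by how far the bond changes have come at the transition state, 25% on average (under 40% early, over 60% late), the transition state is early; the per cent of the stretch says where it lies on the way, which is another measure.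

What do C5-C3 and N7-C6 look like at the next point? Once 52% of the stretch of the path in which the bonds change lies behind, the electronic energy at B3LYP-D3(BJ)/def2-SVP in the gas phase has come to 4.4 kcal/mol above the complex of the two partners; C5-C3 measures 1.94 Å (bond order 0.65), N7-C6 measures 2.15 Å (0.51). At 52% of that stretch the path is not yet at its end: the energy there lies 57.6 kcal/mol above the minimum at the product end of the path. The whole step carries a -53.2 kcal/mol reaction energy between the minima at the two ends of the path, in electronic energy at B3LYP-D3(BJ)/def2-SVP in the gas phase.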